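`[CoH:5]<-1(<-[C-]#[O+])(<-[P:3](C)(C)C)(<-[CH:4]([C@@H](/C=C/c2ccccc2C(F)(F)F)c2c(Cl)cc(Cl)cc2)=[CH2:2]1)<-[C-]#[O+]`

The dichlorophenyl ring and the alkenyl arm that ends in a benzene ring with a trifluoromethyl group stay the same on both sides of the step, and both remain attached to the carbon next to C4. The chlorine atoms sit ortho and para to that link, and the trifluoromethyl group sits ortho to the alkene arm. The step is drawn here: `[CoH:5]<-1(<-[C-]#[O+])(<-[P:3](C)(C)C)(<-[CH:4]([C@@H](/C=C/c2ccccc2C(F)(F)F)c2c(Cl)cc(Cl)cc2)=[CH2:2]1)<-[C-]#[O+]>>[Co:5](<-[P:3](C)(C)C)(<-[C-]#[O+])(<-[C-]#[O+])[CH2:2][CH2:4][C@H](c1ccc(cc1Cl)Cl)/C=C/c1c(cccc1)C(F)(F)F`

What happens here is a hydride shift from cobalt to the inner carbon of a bound alkene. At the start Co5 bears trimethylphosphine and two carbon monoxide ligands. It also carries H5 and holds the alkene of C2 and C4 side-on. C4-H5 forms, and Co5-H5 and Co5-C4 pass into an agostic contact. In the final drawing C2 stands bonded to Co5 as an alkyl carbon, and C4 and C2 are joined by a single bond. The neural network potential OrbMol v2 produced energies and geometries; OrbMol v2 imitates ωB97M-V/def2-TZVPD, and a small network taught at that level on similar steps corrected geometries and energies alike.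

The drawing leaves several questions open. What spin state does the complex have? The complex was taken as a singlet at all three points. How do the ligands stand on the metal? On Co5, P3 starts opposite H5, and at the end it stands beside H5. How does the alkene lie against the metal hydride? The alkene starts turned across the bond from Co5 to H5 and has not fully lined up at the saddle point. What becomes of H5 and the metal at the end? At the end H5 and C4 are held by Co5 in an agostic contact, which the drawing omits. What of other forms and other groups? Forms with the ligands rearranged were not computed, and no other reactive group of the molecule was examined.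

The shape comes next, beginning with the moving hydrogen. Co5-H5 is 1.49 Å in the transition structure, against 1.46 Å before the step and 1.73 Å after the step. C4-H5 moves from 1.62 Å in the transition structure to 1.17 Å after the step. Co5-C4 moves from 2.07 Å through 2.10 Å in the transition state to 2.21 Å. The alkene carbons and the metal come next. Before the step C4-C2 is 1.40 Å, at the saddle point 1.41 Å, after the step 1.50 Å, and at the transition state Co5-C2 is 2.05 Å, after the step 1.96 Å. Two angles describe the core of Co5, H5, C4 and C2. At the transition state the angle C2-Co5-H5 comes to 86°, and at the transition state the angle Co5-H5-C4 comes to 85°. The phosphine takes part as well. Co5-P3 reads 2.17 Å at the transition state, against 2.24 Å before the step and 2.21 Å after the step.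

The energies close the walk. Barriers are counted from the starting minimum, as gas-phase electronic energy. This step carries an activation barrier of 9.6 kcal/mol. One starting conformer lies behind the barrier. Counted from the start, the final form is 3.4 kcal/mol higher. The electronic energies include no zero-point energy, while a hydrogen moves in this step. Which carbon ends on cobalt was set by the drawing and not found by the calculation.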